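`O=C(C(F)(F)F)[C@@H:7]1O[CH2:4][CH:1]=[CH:5]1`

Two bonds have to break, H7-C7 and C4-H4, and one has to form, H7-H4. In `O=C([C@H:7]1[CH:5]=[CH:1][CH2:4]O1)C(F)(F)F`, H7 is bonded to C7 and H4 to C4, and both of these carbons are bonded to the ring oxygen. C7 also carries the carbonyl group that bears the trifluoromethyl group. With both hydrogens gone as dihydrogen, the ring of `O=C([c:7]1[cH:5][cH:1][cH:4]o1)C(F)(F)F` remains. C7-C5 and C1-C4 each gain double-bond character, and C5-C1 drops to a single bond. As drawn, from left to right, this step is a loss of dihydrogen from a five-membered ring (a 1,4-elimination across the ring).

The saddle point and the minima on both sides were optimised at B3LYP-D3(BJ)/def2-SVP in gas phase, and every other level discussed here is a single point on those geometries. How high does this saddle point lie at the level of its own geometry? What do the single points give for it, and what do they give for the energy of the whole reaction? How far does each of them stand from the level of the geometry?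

Barriers are counted from the reactant at its lowest located minimum; unless something else is named they are given in electronic energy, in the gas phase, at B3LYP-D3(BJ)/def2-SVP. For the level of the geometry, the calculation finds a barrier of 50.4 kcal/mol in electronic energy above the reactant at its lowest located minimum at B3LYP-D3(BJ)/def2-SVP in the gas phase. A first single point keeps the basis set and omits the dispersion term. It yields a barrier of 50.8 kcal/mol in electronic energy above the reactant at its lowest located minimum at B3LYP/def2-SVP//B3LYP-D3(BJ)/def2-SVP in the gas phase. Two further single points keep the dispersion term and change the basis set. One of them gives a barrier of 53.6 kcal/mol in electronic energy above the reactant at its lowest located minimum at B3LYP-D3(BJ)/6-31G(d)//B3LYP-D3(BJ)/def2-SVP in the gas phase. The other arrives at a barrier of 51.7 kcal/mol in electronic energy above the reactant at its lowest located minimum at B3LYP-D3(BJ)/def2-TZVP//B3LYP-D3(BJ)/def2-SVP in the gas phase. The remaining two use a different functional, on the same two basis sets. The first of this pair returns a barrier of 56.3 kcal/mol in electronic energy above the reactant at its lowest located minimum at M06-2X/6-31G(d)//B3LYP-D3(BJ)/def2-SVP in the gas phase. The second returns a barrier of 55.6 kcal/mol in electronic energy above the reactant at its lowest located minimum at M06-2X/def2-TZVP//B3LYP-D3(BJ)/def2-SVP in the gas phase.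

Now the two sides of the step, in the same sequence of levels. The level of the geometry yields a reaction energy of 8.0 kcal/mol in electronic energy between the separate, relaxed molecules of the two sides at B3LYP-D3(BJ)/def2-SVP in the gas phase. Next comes a reaction energy of 5.7 kcal/mol in electronic energy between the separate, relaxed molecules of the two sides at B3LYP/def2-SVP//B3LYP-D3(BJ)/def2-SVP in the gas phase. The two basis sets with the dispersion term give a reaction energy of 8.9 kcal/mol in electronic energy between the separate, relaxed molecules of the two sides at B3LYP-D3(BJ)/6-31G(d)//B3LYP-D3(BJ)/def2-SVP in the gas phase and a reaction energy of 7.1 kcal/mol in electronic energy between the separate, relaxed molecules of the two sides at B3LYP-D3(BJ)/def2-TZVP//B3LYP-D3(BJ)/def2-SVP in the gas phase. The different functional gives a reaction energy of 12.3 kcal/mol in electronic energy between the separate, relaxed molecules of the two sides at M06-2X/6-31G(d)//B3LYP-D3(BJ)/def2-SVP in the gas phase and a reaction energy of 10.6 kcal/mol in electronic energy between the separate, relaxed molecules of the two sides at M06-2X/def2-TZVP//B3LYP-D3(BJ)/def2-SVP in the gas phase.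

That leaves the distance of each level from the level of the geometry, taken for the barrier. For the dispersion term, at B3LYP-D3(BJ)/def2-SVP, in electronic energy, the D3(BJ) dispersion term moves the barrier, counted from the reactant at its lowest located minimum, by 0.4 kcal/mol, which counts as about the same. On the side of the basis set, going from B3LYP-D3(BJ)/def2-SVP to B3LYP-D3(BJ)/6-31G(d)//B3LYP-D3(BJ)/def2-SVP, in electronic energy in the gas phase, raises the barrier, counted from the reactant at its lowest located minimum, by 3.3 kcal/mol. For the other basis set, going from B3LYP-D3(BJ)/def2-SVP to B3LYP-D3(BJ)/def2-TZVP//B3LYP-D3(BJ)/def2-SVP, in electronic energy in the gas phase, raises the barrier, counted from the reactant at its lowest located minimum, by 1.4 kcal/mol. With the change of functional, going from B3LYP-D3(BJ)/def2-SVP to M06-2X/6-31G(d)//B3LYP-D3(BJ)/def2-SVP, in electronic energy in the gas phase, raises the barrier, counted from the reactant at its lowest located minimum, by 5.9 kcal/mol. For the last of the levels, going from B3LYP-D3(BJ)/def2-SVP to M06-2X/def2-TZVP//B3LYP-D3(BJ)/def2-SVP, in electronic energy in the gas phase, raises the barrier, counted from the reactant at its lowest located minimum, by 5.2 kcal/mol.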